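Which bonds have to be made and broken, and between which atoms, to get from one side to the other of `C1CC1[N+:2](=[CH2:1])[O-:9].CN(C)[C:4]#[N:5]>>CN(C)[C:4]1=[N:5][CH2:1][N:2](C2CC2)[O:9]1`?

As drawn, from left to right, this step is a 1,3-dipolar cycloaddition of a nitrone to a nitrile.

Two new bonds have to be made, C1-N5 and O9-C4, and no atom leaves its partner entirely. Take the left side first. The nitrone `[CH2:1]=[N+:2]([O-:9])C1CC1` has a methylene end, C1, joined by a double bond to N2. N2 bears a formal positive charge and carries a cyclopropyl group, and its third neighbour is O9, which bears a formal negative charge. The nitrile `CN(C)[C:4]#[N:5]` has a triple bond between C4 and N5, and C4 carries a dimethylamino group.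

On the right stands one molecule, `CN(C)[C:4]1=[N:5][CH2:1][N:2](C2CC2)[O:9]1`. Its ring has five atoms. C1-N2 drops to a single bond, and C1 now links N2 to N5. The triple bond N5-C4 of the nitrile is a double bond in the product. C4 has three neighbours on this side: N5, O9 and the nitrogen of the dimethylamino group. O9 has single bonds to N2 and C4, N2 has three single bonds, and the product carries neither formal charge.

All energies are electronic energies in the gas phase; each reaction energy is taken between the separate, relaxed molecules of the two sides; the geometries come from B3LYP-D3(BJ)/def2-SVP and stay the same at both levels. This step's reaction energy is -35.6 kcal/mol at M06-2X/def2-TZVP and -37.9 kcal/mol at ωB97M-V/def2-TZVP; the shift is -2.3 kcal/mol. In this class, with 67 steps counted, the shift has a median of -1.9 kcal/mol, eight of ten from -2.5 kcal/mol to -1.3 kcal/mol; this step, one of those counted, lies inside that span. For a further step of this class, the class's rule gives its reaction energy at ωB97M-V/def2-TZVP as the one at M06-2X/def2-TZVP less 1.9 kcal/mol, give or take 0.6 kcal/mol, as far as that span reaches from the median; it is the shift's spread that the margin measures: how near either level comes to the true value is another matter. Worked on this step, -35.6 kcal/mol less 1.9 kcal/mol makes -37.5 kcal/mol; at ωB97M-V/def2-TZVP the calculation gives -37.9 kcal/mol; the difference, 0.4 kcal/mol, is inside the margin.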